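`CC[C:4]#[N+:2][O-:5].CC(=O)[C:7](C)=[CH2:8]>>CC[C:4]1=[N:2][O:5][C@@:7](C)(C(C)=O)[CH2:8]1`

`CC[C:4]#[N+:2][O-:5].CS(=O)(=O)[C:7](C)=[CH2:8]>>CC[C:4]1=[N:2][O:5][C@@:7](C)(S(C)(=O)=O)[CH2:8]1`

Taken from left to right as drawn, each of the two reactions is a 1,3-dipolar cycloaddition of a nitrile oxide to an alkene.

The single change between the two reactions is the group on C7: an acetyl group in the acetyl member, a methylsulfonyl group in the methylsulfonyl member. The left-hand side of each reaction holds two separate molecules. One is the same nitrile oxide in both members, with an ethyl group on C4, a triple bond from C4 to N2, and O5 on N2; N2 carries a formal positive charge and O5 a formal negative charge. The other is an alkene whose methylene end C8 is doubly bonded to C7, and C7 also bears a methyl group. The right-hand side of each reaction holds one molecule, a five-membered ring of C4, N2, O5, C7 and C8 with no formal charges. Two bonds are new there, C4-C8 and O5-C7, in both members. The triple bond C4-N2 has become a double bond, and C8-C7 drops to a single bond. On both sides of each reaction, the changed group stands directly on C7, an atom whose bonds change: the acetyl group is attached through its carbonyl carbon, the methylsulfonyl group through its sulfur.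

Lower means more negative or less positive, and a lower member is named only where the two differ by more than 1.0 kcal/mol; what is compared throughout is the electronic reaction energy in the gas phase; right-hand side less left-hand side, taken between the separate, relaxed molecules of the two sides: that is either member's reaction energy; the four numbers rest on the structures optimised at B3LYP-D3(BJ)/def2-SVP.

At B3LYP/def2-SVP, -36.8 kcal/mol is computed as the reaction energy of the acetyl member, -40.9 kcal/mol as that of the methylsulfonyl member; the methylsulfonyl member's reaction energy is the lower of the two, by 4.1 kcal/mol.

Taken at B3LYP-D3(BJ)/def2-SVP, the reaction energy is -43.5 kcal/mol in the acetyl member's case and -49.2 kcal/mol in the methylsulfonyl member's; the two differ by 5.7 kcal/mol, with the methylsulfonyl member the lower.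

Run the methylsulfonyl member's reaction forwards and the acetyl member's backwards, on paper: the energy of that exchange is the methylsulfonyl member's reaction energy less the acetyl member's.

On going from B3LYP/def2-SVP to B3LYP-D3(BJ)/def2-SVP the reaction energy of the acetyl member shifts by -6.7 kcal/mol, the one of the methylsulfonyl member by -8.3 kcal/mol; with its sign, the difference is -4.1 kcal/mol before and -5.7 kcal/mol after the change, 1.6 kcal/mol apart.

In this class, where 935 pairs of 1,017 reactions are counted, signs aside, the median is 7.4 kcal/mol for a reaction energy's shift and 0.6 kcal/mol for a difference's change, and 1.2 kcal/mol bounds the change in eight pairs out of ten; ranking is possible at B3LYP/def2-SVP for 645 pairs: at B3LYP-D3(BJ)/def2-SVP the ranking comes out the same in 575, opposite in 8, too close to call in 62; the pairs counted for the class include this pair.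

Given a further pair from this class, take the difference at B3LYP-D3(BJ)/def2-SVP to be its value at B3LYP/def2-SVP: within 1.2 kcal/mol of that value eight times out of ten; the ranking is kept in 575 of 645 ranked pairs; one reaction energy alone shifts by 7.4 kcal/mol in the median, at least double the 0.6 kcal/mol of a difference; agreement between the two settings is counted; the accuracy of either level is a separate matter.

In this pair the difference changes by 1.6 kcal/mol, outside the rule's 1.2 kcal/mol; and the methylsulfonyl member keeps the lower reaction energy from B3LYP/def2-SVP to B3LYP-D3(BJ)/def2-SVP.

How often such an estimate holds was counted on some computed cases of the class; for further cases it may hold less often.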